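Question: what has to happen to the bonds in `[H]/N=[C:4]([C:6](N)=O)/[CH:5]=[CH:7]/C>>C[CH:7]([C:6](N)=O)[CH:5]=[C:4]=N`, and how high is the barrier of this step?

The bond to be made is C6-C7 and the bond to be broken is C6-C4, and in the same step C4-C5 and C5-C7 change their order. By its class are meant the steps of two public data sets, computed anew, that share its pattern of bonds formed, broken and changed in order between the same elements.

The reactant is a neutral open-chain molecule with its branch point at C4. Three partners stand on C4: a doubly bonded nitrogen that bears one hydrogen, which is an imine group; the vinylic carbon C5; and C6. C6 is the carbonyl carbon of a primary amide group, with its oxygen and its amino nitrogen attached, and C6-C4 is the link between that group and the rest of the molecule. C5 and C7 are joined by a carbon-carbon double bond. C5 bears one hydrogen, and C7 bears one hydrogen and a methyl group. The methyl group takes no part in the bond changes as drawn, and no atom carries a formal charge on either side.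

The amide group moves as a whole: C6-C4 breaks, C6-C7 forms, and the group passes from C4 to C7, two atoms along the chain. At the saddle point the reacting atoms C4, C5, C7 and C6 form a ring of four atoms.

In the product C4-C5 rises to a double bond and C5-C7 drops to a single bond. C4 now bears two double bonds, one to C5 and one to the nitrogen, in a ketenimine whose nitrogen still carries its hydrogen, and C7 now bears the amide group.

Barriers from the minimum at the reactant end of the path, in electronic energy, in the gas phase, on geometries optimised at B3LYP-D3(BJ)/def2-SVP. Between B3LYP/def2-SVP and B3LYP-D3(BJ)/def2-SVP this step's barrier moves by -1.0 kcal/mol: from 81.4 kcal/mol to 80.4 kcal/mol. That move has a median of -0.4 kcal/mol in its class (808 steps computed alike) and runs from -1.4 kcal/mol to +0.4 kcal/mol in eight of ten: this step lies inside that span. The class's median move, -0.4 kcal/mol, is small: what counts on a next step of this class computed alike is the allowance: the barrier at B3LYP/def2-SVP with the median added came within 1.0 kcal/mol of the barrier at B3LYP-D3(BJ)/def2-SVP in eight of ten or more of these steps. On this step itself 81.4 kcal/mol with the median added gives 81.0 kcal/mol, 0.6 kcal/mol from the 80.4 kcal/mol at B3LYP-D3(BJ)/def2-SVP: within that allowance; with nothing added the two barriers lie 1.0 kcal/mol apart; this step is one of the 808 steps counted.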